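`C[C:6]1(C)[N:2]=[N:7][C:8](CC(F)F)(CC(F)F)[S:5]1`

Two methyl groups sit on C6 and two difluoroethyl groups on C8, each of these bonded to C8 through its methylene carbon, with both of its fluorines on the carbon beyond: `C[C:6]1(C)[N:2]=[N:7][C:8](CC(F)F)(CC(F)F)[S:5]1>>C[C:6](C)=[S+:5][C-:8](CC(F)F)CC(F)F.[N:2]#[N:7]`.

The step drawn here, read from left to right, is a loss of dinitrogen from a 2,5-dihydro-1,3,4-thiadiazole to a reactive thiocarbonyl ylide, which goes on to a thiirane in the Barton-Kellogg olefination.

What is the molecule on the left? It is a neutral five-membered ring of C6, N2, N7, C8 and S5. N2 and N7 share a double bond and stand side by side between the two ring carbons, while S5 closes the ring on the opposite side.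

What stands on the right? There are two molecules. One is dinitrogen, built from N2 and N7 and free of formal charges. The other is an open chain of C6, S5 and C8, neutral overall, with formal charges of opposite sign on two neighbouring atoms.

Which bonds are gone? C6-N2 breaks, and N7-C8 breaks. Both belong to the ring, so the ring is absent from the right side and the nitrogen pair stands apart from the carbon and sulfur atoms.

Which bonds are new? No pair of atoms is joined on the right that was unjoined on the left. C6-S5 rises to a double bond, and N2-N7 rises to a triple bond.

Where do the charges stand? S5 bears the formal positive charge and C8 the formal negative charge. All four fluorines stand three bonds from C8, and none sits on a carbon bonded to it.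

Everything here is at B3LYP-D3(BJ)/def2-SVP in the gas phase, the geometries and harmonic frequencies too; for both reaction energies the reactant side's energy is taken off the product side's: a difference between the separate, relaxed molecules of the two sides; the class is one in which one molecule becomes two; free energies are for ideal gases at 298.15 K, each species at 1 atm.

This step's reaction energy is 16.5 kcal/mol in electronic energy and -0.1 kcal/mol in free energy: a correction of -16.6 kcal/mol.

One molecule ends as two, so vibration has turned into free motion: the entropy term alone comes to -13.8 kcal/mol; the remaining -2.8 kcal/mol of the correction comes from zero-point energy and thermal enthalpy.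

Class aside, over 8,144 computed steps in which one molecule becomes two, none larger than 24 non-hydrogen atoms, the median correction is -15.1 kcal/mol, four in five from -17.1 kcal/mol to -13.3 kcal/mol; a step of an unknown class can go by this: take 15.1 kcal/mol off its electronic reaction energy, give or take 2.0 kcal/mol. The margin is too narrow for some kinds of splitting, though, which take off about 18 kcal/mol.

Set apart as this class, 31 counted steps show a median correction of -15.2 kcal/mol, with -16.4 kcal/mol to -14.6 kcal/mol for four in five; this step lies under that range.

The class's rule gives a further step's reaction energy in free energy as its electronic reaction energy less 15.2 kcal/mol, give or take 1.2 kcal/mol (how far that range reaches from its median); neither margin says how accurate a reaction energy is at this level: each measures the spread of the correction.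

For this step the coarser estimate is 1.4 kcal/mol, the computed value -0.1 kcal/mol: 1.5 kcal/mol away, inside the coarser rule's margin of 2.0 kcal/mol.

The class's rule on this step: 16.5 kcal/mol less 15.2 kcal/mol gives 1.3 kcal/mol, 1.4 kcal/mol from the computed -0.1 kcal/mol, outside the class's margin of 1.2 kcal/mol; on this step the class's rule is the closer of the two. On the same geometries the more reliable ωB97M-V/def2-TZVP gives this step an electronic reaction energy of +11.8 kcal/mol.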